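How high is the barrier for this step, and what does its saddle point look like: `C[S:2]C.Fc1c(F)c(F)c([C:8](=[O:7])[O:5][OH:9])c(F)c1F>>C[S:2](C)=[O:9].Fc1c(F)c(F)c([C:8]([OH:7])=[O:5])c(F)c1F`?

On seeing these structures, the forecaster thought that S2 would attack O9 along the axis of the O9-O5 bond. Let me take you patiently through what that thought rests on, beginning with the drawing. S2 carries two methyl groups and nothing else. O9 stands at the end of the peroxide chain, joined to O5 and to H9. O5 sits on C8, which also carries the doubly bonded O7 and a ring with five fluorines. Now compare the two sides. S2-O9 forms, H9-O7 forms, O9-H9 breaks and O9-O5 breaks. On the acid side, O5-C8 rises to a double bond and C8-O7 drops to a single bond. S2 ends up carrying O9 beside its two methyl groups, and O7 ends up carrying the former H9.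

Back to the forecast, which had to work from this drawing alone. The forecaster reasoned that S2 would be a good nucleophile and would reach O9 easily. It argued that the fluorinated ring would pull electron density from the carbonyl and the peroxide, and that this would make O9 more electrophilic. That pull should bring the barrier down. The forecaster judged that bringing two molecules together would cost freedom of motion and would add to a free-energy barrier counted from the separated molecules. The forecaster concluded that the height of the barrier would come from balancing these two influences. A good nucleophile and an activated peroxide should give an early transition state. The proton was thought to trail the motion of the heavy atoms. H9 should still sit on O9 with that bond slightly lengthened. The forecaster expected H9-O7 to be a strong contact and not yet a formed bond.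

Keep those expectations in mind, and let us turn to the calculation.

The step drawn here, read from left to right, is an oxidation of a sulfide or thiophene at sulfur by a peracid.

Partner A is `C[S:2]C`, which bears S2, and partner B is `[O:7]=[C:8]([O:5][OH:9])c1c(F)c(F)c(F)c(F)c1F`, which bears H9, O5, O7, C8 and O9.

Take the frontier orbitals of this pair. The calculation places the HOMO of partner A at -5.9 eV at B3LYP-D3(BJ)/def2-SVP and the LUMO of partner B at -2.4 eV at B3LYP-D3(BJ)/def2-SVP. Set side by side, the gap from the HOMO of partner B to the LUMO of partner A at B3LYP-D3(BJ)/def2-SVP, 9.0 eV, is larger than the gap from the HOMO of partner A to the LUMO of partner B at B3LYP-D3(BJ)/def2-SVP, 3.5 eV.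

You asked about the height, and a word on the convention belongs in front of it: energies are given in free energy (low modes after Grimme, 1 M) at ωB97M-V/def2-TZVP//B3LYP-D3(BJ)/def2-SVP in the gas phase, unless something else is named, and a barrier is counted from the separated molecules. Now the height itself. On the geometries optimised at B3LYP-D3(BJ)/def2-SVP, the saddle point's and those of the minima on both sides, the barrier in free energy (low modes after Grimme, 1 M) above the separated molecules in the gas phase comes to 10.2 kcal/mol at B3LYP-D3(BJ)/def2-SVP, 13.9 kcal/mol at B3LYP/6-31G(d), 23.2 kcal/mol at M06-2X/6-31G(d), 16.9 kcal/mol at ωB97X-D/6-311+G(d,p) and 19.9 kcal/mol at ωB97M-V/def2-TZVP. The blind forecast of 18.0 kcal/mol for the barrier in free energy (low modes after Grimme, 1 M) above the separated molecules at ωB97M-V/def2-TZVP//B3LYP-D3(BJ)/def2-SVP in the gas phase was 1.9 kcal/mol too low, which counts as a hit. The step as a whole comes to a -46.0 kcal/mol reaction energy in free energy (low modes after Grimme, 1 M) between the separate, relaxed molecules of the two sides at ωB97M-V/def2-TZVP//B3LYP-D3(BJ)/def2-SVP in the gas phase.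

How does the cost of reaching the saddle geometry divide between the two partners? The electronic distortion energy of partner A at B3LYP-D3(BJ)/def2-SVP in the gas phase, 0.5 kcal/mol, is smaller than that of partner B, 21.4 kcal/mol. Opposite that stands an electronic interaction energy of -21.4 kcal/mol between the two distorted partners at the transition state at B3LYP-D3(BJ)/def2-SVP in the gas phase.

Now the shape of the saddle point, starting with the proton that has to travel. The bond it leaves shows an O9-H9 distance of 1.00 Å at the reactant end of the path and an O9-H9 distance of 1.00 Å at the transition state. On that distance, the forecast of 1.02 Å for O9-H9 was 0.02 Å too long, which counts as a hit. The atom receiving the proton comes next, with an H9-O7 distance of 1.76 Å. The forecast of 1.65 Å for H9-O7 was 0.11 Å too short.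

Turn then to the heavy atoms. The peroxide link shows an O9-O5 distance of 1.42 Å at the reactant end of the path and an O9-O5 distance of 1.78 Å at the transition state. The optimised structure has an S2-O9 distance of 2.20 Å and an S2-O9 distance of 1.53 Å at the product end of the path.

Bond orders and charges come next, and by bond order is meant the Wiberg bond order in the IAO basis, by charge the IAO charge, at B3LYP-D3(BJ)/def2-SVP. Between the two molecules, partner A has given up 0.41 e of charge at the transition state. The sulfur atom carries a charge of 0.14 e on S2 at the reactant end of the path and a charge of 0.40 e on S2 at the transition state.

At the saddle point, the bond order of H9-O7 at the transition state, 0.10, is smaller than that of S2-O9, 0.41, and the bond order of O9-H9 at the transition state, 0.75, is larger than that of O9-O5, 0.54. Measured against the product, O9-O5 has covered 44% of the way to its product bond order at the transition state, and S2-O9 has covered 33% of the way to its product bond order. For the proton's two bonds, H9-O7 has covered 16% of the way to its product bond order, and O9-H9 has covered -2% of the way to its product bond order. The four forming and breaking bonds have made 23% of their change in bond order on average. The path runs in one stage. As to the look of the saddle point, the blind forecast that the transition state would be early holds: the saddle point is early.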